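`c1c(cc[c:4]([C:3]([N:5]([C@H:2](c2nc3c(c(n2N2CCN(CC2)C)=O)cccc3)C)[c:7]2c(OC)cc(cc2)OC)=[O:6])[cH:1]1)Cl`

The part that moves is the bond C3-N5 of this molecule: `c1c(cc[c:4]([C:3]([N:5]([C@H:2](c2nc3c(c(n2N2CCN(CC2)C)=O)cccc3)C)[c:7]2c(OC)cc(cc2)OC)=[O:6])[cH:1]1)Cl`. No bond forms or breaks: this is a rotation around the bond from carbon to nitrogen of an N-aryl amide. C3 is the carbonyl carbon, double-bonded to O6 and joined through C3-C4 to a benzene ring with a chlorine opposite C4. N5 carries two further groups. C7 belongs to a benzene ring with one methoxy group beside C7 and another opposite it. C2 bears a hydrogen, a methyl group and a quinazolinone ring, whose ring nitrogen holds a methylpiperazine ring through a nitrogen-nitrogen bond. The source of coordinates and energies is a neural network potential, OrbMol v2. The drawing settles the connections and leaves the shape open. Which of the groups on N5 lies on the side of O6 at each end of the motion? How far do the torsions travel? Does the axis stretch at the top of the path, and does N5 fold there? Does the chlorinated ring stay still or turn? How large is the barrier, and how do the end points compare?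

C7 and C2 trade places: C7 is on the side of O6 in the form it leaves, C2 in the form it reaches. In the form it leaves the torsion O6-C3-N5-C2 is about 160°, at the transition state 77°, in the form it reaches about -5°. The torsion O6-C3-N5-C7 passes from about -10° in the form it leaves to -76° at the transition state and to about -175° in the form it reaches. At the saddle point C7 and C2 straddle the carbonyl plane and lean toward O6. Now the bonds and the geometry at nitrogen. In the form it leaves C3-N5 is 1.38 Å, at the transition state 1.43 Å, in the form it reaches 1.37 Å. The total of the bond angles around N5 moves from 359° through about 355° at the saddle to 359°. In the form it leaves C3-O6 is 1.22 Å, at the transition state 1.20 Å, in the form it reaches 1.22 Å. C3-C4 keeps the value 1.50 Å from start to end. OrbMol v2 approximates ωB97M-V with def2-TZVPD. Attention passes to the far side of C3. The group joined through C3-C4 turns as well. In the form it leaves the tilt about C3-C4, counted from flat, is about 30°, at the transition state about 0°, in the form it reaches about 60°. Barriers start from the starting minimum, as gas-phase electronic energy. The path crosses a saddle point 19.6 kcal/mol above the start. One starting conformer stands behind the barrier. End minus start comes to 0.0 kcal/mol, and the two count as level. Only one of the two paths over the top was computed.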